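Which bonds have to be made and broken in `C[Si:7](C)(C)[C@@H:9]1[CH:5]=[CH:4][CH:1]=[C:6]1C1CC1>>C[Si:7](C)(C)[C@:6]1(C2CC2)[CH:9]=[CH:5][CH:4]=[CH:1]1`? Si7-C6 forms and Si7-C9 breaks. As drawn, from left to right, this step is a [1,5]-sigmatropic shift of a silyl group around a cyclopentadiene ring.

What is the molecule on the left? It is a cyclopentadiene with a trimethylsilyl group. Its five-membered carbon ring runs through C9, C5, C4, C1 and C6 and closes back on C9. C9 is the one saturated ring atom, and it carries a hydrogen and the silicon atom Si7. The two double bonds of the ring are C4-C5 and C6-C1, and C9-C5 and C1-C4 are drawn as single bonds.

What is the molecule on the right? It is again a cyclopentadiene, with the same five ring atoms. The saturated ring atom is now C6, which carries Si7 and a cyclopropyl group. The double bonds of the ring are now C9-C5 and C1-C4.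

Which ring atoms does the silicon connect? C9 and C6 are direct neighbours in the ring, and a single bond joins them on both sides of the arrow as drawn. So Si7 passes from one ring atom to the atom next to it.

What becomes of the double bonds? C9-C5 rises to a double bond, and so does C1-C4. C6-C1 drops to a single bond, and C4-C5 drops to a single bond as well. With the two bonds to silicon, that makes six bonds that change in the same step.

What do the reacting atoms bear? Si7 carries three methyl groups on both sides of the arrow. C9 keeps its hydrogen. C6 bears the cyclopropyl group, attached through one carbon of that three-membered ring, and it has no hydrogen on either side. None of the bonds of the cyclopropyl group stands among those that change. C5, C4 and C1 each carry one hydrogen on both sides.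

How far a bond has come means the share that it has made of its change in Wiberg bond order between the path's two ends; energies are electronic, at B3LYP-D3(BJ)/def2-SVP, in the gas phase, counted from the minimum at the reactant end of the path. The step has a barrier of 17.3 kcal/mol and a reaction energy of +4.5 kcal/mol. At the saddle point Si7-C6 measures 2.25 Å (bond order 0.35) and Si7-C9 measures 2.20 Å (bond order 0.40). The 152 steps of its class, computed alike, have a median of 51% for how far the two forming and breaking bonds have come at the saddle point, and eight of ten lie between 49% and 54%; here it is 48% on the mean: this step lies at the lower edge of that span, within a point of its end. These steps split at their median reaction energy, +1.4 kcal/mol: the half with the lower reaction energies has its saddle points at a median of 50%, the other half at 52%: in this class the bonds have come less far at the saddle points of the steps with the lower reaction energies; this step is of the half with the higher reaction energies. Three classes computed alike, in the order of their median reaction energies, each with that median and with the median of how far the bonds have come at its saddle points: a 1,3-dipolar cycloaddition of a nitrile sulfide to an alkene, 410 steps: -33.6 kcal/mol, 27%; a transfer of two hydrogens from an amine borane to an imine, 36 steps: -19.1 kcal/mol, 38%; this step's class, 152 steps: +1.4 kcal/mol, 51%. Within 3 points of the median of this step's class: there lie eight of ten or more of its steps, and so much a next step of the class has to allow for; less far the lower that next step's reaction energy. At the more reliable ωB97M-V/def2-TZVP the median reaction energy for the 1,3-dipolar cycloaddition of a nitrile sulfide to an alkene would be about -44 kcal/mol in place of -33.6 kcal/mol.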